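`C[Si](C)(C)[c:3]1o[cH:5][cH:1][cH:2]1.FC(F)[CH:9]=[O:7]`

Six reacting atoms make up the ring in which the bonds change: C5, C1, C2 and C3 from the silylated ring, C9 and O7 from the aldehyde. Written out, the reaction is `C[Si](C)(C)[c:3]1o[cH:5][cH:1][cH:2]1.FC(F)[CH:9]=[O:7]>>C[Si](C)(C)[C@:3]12O[C@H:5]([CH:1]=[CH:2]1)[C@@H:9](C(F)F)[O:7]2`. As drawn, from left to right, this step is a hetero-Diels-Alder reaction of a diene with a heterodienophile. The transition state is exo, with the difluoromethyl group as the reference group.

Take the drawing atom by atom, the way you check a scheme before ordering anything. C3 carries the trimethylsilyl group, and C5 carries a hydrogen. C9 is the aldehyde carbon with the difluoromethyl group on it, and O7 is its oxygen. C5-C9 forms, and C3-O7 forms as well. C9-O7 drops to a single bond. C5-C1 drops to a single bond, C2-C3 drops to a single bond, and C1-C2 rises to a double bond. The ring oxygen ends up bridging C3 and C5, and C3 now holds two oxygens, the silicon and C2.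

A chemist planning this step asks for one number, and that one request opens several questions. How high is the barrier? From what starting point is it counted? How far does the number move when the same structures go to another level of theory, or into a solvent?

The level is ωB97M-V/def2-TZVP//B3LYP-D3(BJ)/def2-SVP in the gas phase, the energies are given in electronic energy and a barrier is counted from the separated molecules, unless something else is named. For this step the calculation finds a barrier of 15.5 kcal/mol at ωB97M-V/def2-TZVP//B3LYP-D3(BJ)/def2-SVP in the gas phase, in electronic energy, above the separated molecules.

Separated molecules are one starting point. The two partners can also sit together as a complex, and that minimum is a starting point of its own. From there the climb comes out as a barrier of 21.3 kcal/mol at ωB97M-V/def2-TZVP//B3LYP-D3(BJ)/def2-SVP in the gas phase, in electronic energy, above the complex of the two partners. The gap between the two zeros can also be read at the level of the geometries: counted from the complex of the two partners the barrier in electronic energy at B3LYP-D3(BJ)/def2-SVP in the gas phase is 9.3 kcal/mol higher than counted from the separated molecules. The depth of the complex is no sharp number here: in a double-zeta basis close partners borrow each other's basis functions, and that lowers both the complex and the transition state by a few kcal/mol against the separated molecules.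

Now keep the structures and change the method. Level after level on the same structures (the saddle point and the minima on both sides, from B3LYP-D3(BJ)/def2-SVP), the barrier in electronic energy above the separated molecules in the gas phase reads 12.4 kcal/mol at B3LYP-D3(BJ)/def2-SVP, 12.4 kcal/mol at M06-2X/6-31G(d), 13.0 kcal/mol at PBE0-D3(BJ)/def2-TZVP, 18.8 kcal/mol at ωB97X-D/def2-TZVP and 15.5 kcal/mol at ωB97M-V/def2-TZVP. Each of these can be set against the level that produced the geometries. Taking them in turn, from B3LYP-D3(BJ)/def2-SVP to M06-2X/6-31G(d)//B3LYP-D3(BJ)/def2-SVP the barrier, counted from the separated molecules, moves by 0.0 kcal/mol: the two values count as about the same; both barriers are in electronic energy in the gas phase. Next in the row, from B3LYP-D3(BJ)/def2-SVP to PBE0-D3(BJ)/def2-TZVP//B3LYP-D3(BJ)/def2-SVP the barrier, counted from the separated molecules, moves by 0.6 kcal/mol: the two values count as about the same; both barriers are in electronic energy in the gas phase. Then, from B3LYP-D3(BJ)/def2-SVP to ωB97X-D/def2-TZVP//B3LYP-D3(BJ)/def2-SVP the barrier, counted from the separated molecules, rises by 6.4 kcal/mol; both barriers are in electronic energy in the gas phase.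

Last comes the surrounding medium, with two continuum models for each of two solvents. For the first solvent, the barrier, counted from the separated molecules, moves by 0.1 kcal/mol on the way from the gas phase into a conductor-like polarizable continuum model of toluene, at B3LYP-D3(BJ)/def2-SVP, in electronic energy: the two values count as about the same. With the second model, the barrier, counted from the separated molecules, moves by 0.1 kcal/mol on the way from the gas phase into the SMD (solvation model based on density) continuum model of toluene, at B3LYP-D3(BJ)/def2-SVP, in electronic energy: the two values count as about the same. Turning to the other solvent, the barrier, counted from the separated molecules, moves by 0.3 kcal/mol on the way from the gas phase into a conductor-like polarizable continuum model of acetonitrile, at B3LYP-D3(BJ)/def2-SVP, in electronic energy: the two values count as about the same. Its second model completes the set: the barrier, counted from the separated molecules, moves by 0.4 kcal/mol on the way from the gas phase into the SMD (solvation model based on density) continuum model of acetonitrile, at B3LYP-D3(BJ)/def2-SVP, in electronic energy: the two values count as about the same.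

Where does the step lead? The path ends with a reaction energy of 10.5 kcal/mol at B3LYP-D3(BJ)/def2-SVP in the gas phase, in electronic energy, between the minima at the two ends of the path. The step also has a reaction energy of 4.0 kcal/mol at ωB97M-V/def2-TZVP//B3LYP-D3(BJ)/def2-SVP in the gas phase, in electronic energy, between the minima at the two ends of the path.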